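How high is the barrier to closing this ring?

I write the step down and read it: `O=[N+]([O-])c1cc2c(NC(=O)/C2=N\NC(=S)NC[CH:7]=[CH2:9])cc1.[C:4](c1ccc(F)cc1)#[N+:3][O-:6]>>c1c(ccc([C:4]2=[N:3][O:6][C@@H:7](CNC(N/N=C3\C(=O)Nc4ccc([N+]([O-])=O)cc43)=S)[CH2:9]2)c1)F`. This is a cycloaddition of a nitrile oxide to a terminal alkene.

I take the left side, the substrate. Its reacting part is a terminal alkene, C7 double-bonded to C9. C9 is the methylene end and carries only hydrogens. C7 carries one hydrogen and a methylene group. That methylene is bonded to a nitrogen next to the thiocarbonyl carbon. The large remainder of the molecule hangs on that chain, away from C7 by two atoms.

Now the fluorophenyl nitrile oxide. C4 bears the aryl ring, and the fluorine stands para to C4. C4 is triple-bonded to N3. N3 carries the formal positive charge. O6 is bonded to N3 and carries the formal negative charge.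

Now the right side. C9-C4 forms. C7-O6 forms. C9-C7 falls to a single bond. C4-N3 is drawn double in the product. N3-O6 is drawn single on both sides. The product holds a new five-membered ring, made of two carbons from the alkene and the three atoms of the nitrile oxide unit.

That gives me my questions. How long are the new contacts at the transition state? How much bonding do they carry there? What has happened to the drawn bonds of the reactants? Which partner gives electrons? OrbMol v2 (a neural network potential) yielded coordinates and energies. The potential was built to copy ωB97M-V/def2-TZVPD. Geometries and energies both carry a correction from a small network taught on like steps at the potential's target DFT level.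

I go to the contacts. The calculation has 2.20 Å for C9-C4 and 2.25 Å for C7-O6 at the transition state. Against those, the closed ring has C9-C4 measuring 1.51 Å at the product end and C7-O6 measuring 1.44 Å in the path's last minimum.

Now the bonding, and I note that GFN2-xTB yielded charges and Wiberg bond orders. The two new contacts carry a bond order of 0.26 for C9-C4 at the transition state and a bond order of 0.19 for C7-O6. I turn to the alkene, which shows a bond order of 1.69 for C9-C7. In the nitrile oxide unit I read a bond order of 2.05 for C4-N3 and a bond order of 1.40 for N3-O6.

Next, the electrons. The substrate has given up electron density at the saddle point, and the fluorophenyl nitrile oxide has taken up electron density at the transition state.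

Now I need energies: gas-phase electronic energy is meant, counted from the complex of the two partners.

Back to my question. The calculation shows an activation barrier of 20.7 kcal/mol. The barrier counts from one conformer and arrangement of the partners, and a lower one may exist.

Where does the step finish? The ring closure comes with a -43.4 kcal/mol reaction energy, between the two end minima.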